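Which bonds have to be made, and which broken, on the way across `C[CH:4]=[C:3]=O.CC(C)[C:1](C)=[C:5]=O>>CC(C)[C@:1]1(C)[C:3](=O)[C@@H:4](C)[C:5]1=O`?

As drawn, from left to right, this step is a [2+2] cycloaddition of two ketenes to a cyclobutane-1,3-dione.

Two bonds form, C4-C5 and C3-C1. Each new bond joins the oxygen-bearing carbon of one ketene to the substituted end carbon of the other. The double bond C4-C3 drops to a single bond, and the double bond C1-C5 drops to a single bond.

What are the two molecules on the left? One is `C[CH:4]=[C:3]=O`, a ketene with its oxygen on C3. The other is `CC(C)[C:1](C)=[C:5]=O`, a ketene with its oxygen on C5.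

What sits at the reacting atoms? C4 carries one hydrogen and a methyl group. C1 carries a methyl group and an isopropyl group, and it has no hydrogen.

What stands on the right? The single product is `CC(C)[C@:1]1(C)[C:3](=O)[C@@H:4](C)[C:5]1=O`, with a four-membered ring running through C1, C3, C4 and C5. C3 and C5 are carbonyl carbons, opposite each other in that ring. C1 and C4 are the other two ring atoms, and each is drawn as a stereocentre.

Only the level of the energy changes: the geometries are those of B3LYP-D3(BJ)/def2-SVP; electronic energies in the gas phase are used throughout; a reaction energy is the difference between the separate, relaxed molecules of the two sides.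

For this step the calculation gives a reaction energy of -32.1 kcal/mol at B3LYP-D3(BJ)/def2-SVP and of -24.6 kcal/mol at B3LYP-D3(BJ)/def2-TZVP; that is a shift of +7.5 kcal/mol.

Over 52 counted steps of this class, the shift has a median of +6.9 kcal/mol, eight of ten from +6.0 kcal/mol to +8.0 kcal/mol; this step is among those counted and lies inside that span.

On a further step of the class, add 6.9 kcal/mol to its reaction energy at B3LYP-D3(BJ)/def2-SVP to estimate the one at B3LYP-D3(BJ)/def2-TZVP, usually to within 1.1 kcal/mol, as far as that span reaches from the median; it is the shift's spread that the margin measures: how near either level comes to the true value is another matter.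

For this step the rule yields -32.1 kcal/mol plus 6.9 kcal/mol, that is -25.2 kcal/mol; the value computed at B3LYP-D3(BJ)/def2-TZVP is -24.6 kcal/mol, 0.6 kcal/mol away, inside the margin.

How often such an estimate holds was counted on some computed cases of the class; for further cases it may hold less often.

B3LYP-D3(BJ)/def2-TZVP puts this step's reaction energy too high: on the same geometries ωB97M-V/def2-TZVP gives -31.9 kcal/mol.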